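Look at the step exactly as drawn, everyone: `N#C[C:6]1=[C:8](C2CCC2)[C@@H:3]2O[C@H:1]1[CH:9]=[CH:7]2>>N#C[c:6]1[c:8](C2CCC2)[cH:3]o[cH:1]1.[CH:7]#[CH:9]`. C1 and C3 are the two bridgehead carbons, and an oxygen bridge joins them. Next to C1 sits C6, which carries the cyano group. Next to C3 sits C8, which carries the cyclobutyl group, and C6 and C8 share a double bond. The other bridge is C7 and C9, an unsubstituted two-carbon unit. As drawn, from left to right, this step is a retro-Diels-Alder loss of an alkyne from a 7-oxanorbornadiene to a furan.

Which bonds must go? C3-C7 and C1-C9 break, and C7 and C9 leave as the alkyne. In the ring that stays, C3-C8 and C6-C1 gain double-bond character, and C8-C6 drops to a single bond, while in the unit that leaves, C7-C9 rises from a double to a triple bond.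

What would you predict from the structures alone? The forecaster reasoned that the furan ring would bring stabilisation. It also reasoned that the weak third bond of the alkyne would oppose this. The forecaster concluded that the step would be downhill on balance. The forecaster reasoned that both bridge bonds would have to stretch in concert before the furan gained much stabilisation.

So how high is the climb? Unless something else is named, an energy here is an electronic energy at ωB97M-V/def2-TZVP on geometries from B3LYP-D3(BJ)/def2-SVP in the gas phase and a barrier is counted from the reactant at its lowest located minimum. The step has a 43.0 kcal/mol barrier at ωB97M-V/def2-TZVP//B3LYP-D3(BJ)/def2-SVP in the gas phase, in electronic energy, above the reactant at its lowest located minimum. As for the height of that climb, the blind forecast of 33.0 kcal/mol for the barrier in electronic energy above the reactant at its lowest located minimum at ωB97M-V/def2-TZVP//B3LYP-D3(BJ)/def2-SVP in the gas phase turned out 10.0 kcal/mol too low.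

Now you change the kind of energy. Zero-point energy comes next, and there you find a 39.7 kcal/mol barrier at ωB97M-V/def2-TZVP//B3LYP-D3(BJ)/def2-SVP in the gas phase, in electronic energy with zero-point energy, above the reactant at its lowest located minimum. Enthalpy is the following stop, with a 40.3 kcal/mol barrier at ωB97M-V/def2-TZVP//B3LYP-D3(BJ)/def2-SVP in the gas phase, in enthalpy, above the reactant at its lowest located minimum. The free energy of activation is the free-energy gap between the saddle point and the reactant minimum, the quantity on which a rate constant depends. Here you meet a 39.3 kcal/mol barrier at ωB97M-V/def2-TZVP//B3LYP-D3(BJ)/def2-SVP in the gas phase, in free energy (harmonic, 1 atm), above the reactant at its lowest located minimum. The low-mode treatment gives a 39.3 kcal/mol barrier at ωB97M-V/def2-TZVP//B3LYP-D3(BJ)/def2-SVP in the gas phase, in free energy (low modes after Grimme, 1 atm), above the reactant at its lowest located minimum. With the other standard state, the step shows a 39.3 kcal/mol barrier at ωB97M-V/def2-TZVP//B3LYP-D3(BJ)/def2-SVP in the gas phase, in free energy (low modes after Grimme, 1 M), above the reactant at its lowest located minimum.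

What happens if you keep the geometries and change the method? On the geometries optimised at B3LYP-D3(BJ)/def2-SVP, the saddle point's and those of the minima on both sides, the barrier in electronic energy above the reactant at its lowest located minimum in the gas phase comes to 38.3 kcal/mol at B3LYP-D3(BJ)/def2-SVP, 39.8 kcal/mol at M06-2X/6-311+G(d,p), 42.3 kcal/mol at M06-2X/6-31G(d), 44.0 kcal/mol at PBE0-D3(BJ)/def2-SVP and 43.0 kcal/mol at ωB97M-V/def2-TZVP.

And a solvent? At B3LYP-D3(BJ)/def2-SVP, in electronic energy, the SMD (solvation model based on density) continuum model of acetonitrile in place of the gas phase raises the barrier, counted from the reactant at its lowest located minimum, by 2.2 kcal/mol.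

Where does the step lead? The calculation finds a 14.2 kcal/mol reaction energy at ωB97M-V/def2-TZVP//B3LYP-D3(BJ)/def2-SVP in the gas phase, in electronic energy, between the minima at the two ends of the path. The step also shows an 18.2 kcal/mol reaction energy at ωB97M-V/def2-TZVP//B3LYP-D3(BJ)/def2-SVP in the gas phase, in electronic energy, between the separate, relaxed molecules of the two sides. The blind forecast of -12.0 kcal/mol for the reaction energy in electronic energy between the separate, relaxed molecules of the two sides at ωB97M-V/def2-TZVP//B3LYP-D3(BJ)/def2-SVP in the gas phase turned out 30.2 kcal/mol too low.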